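`Fc1c(F)c(F)c([C:8]#[CH:4])c(F)c1F.C[BH:3]C>>C[B:3](C)/[CH:4]=[CH:8]/c1c(F)c(F)c(F)c(F)c1F`

`COC(=O)c1ccc([C:8]#[CH:4])cc1.C[BH:3]C>>COC(=O)c1ccc(/[CH:8]=[CH:4]/[B:3](C)C)cc1`

As drawn, from left to right, either reaction is a hydroboration of an alkyne by a free monomeric borane, boron and hydrogen adding to one side over four centres.

One thing changes between the two drawings: the aryl ring on C8. In the pentafluorophenyl member, C8 carries a benzene ring with fluorine on all five free ring carbons. In the 4-(methoxycarbonyl)phenyl member, C8 carries a benzene ring with a methyl ester on the ring carbon opposite the point of attachment and hydrogen on the other four free ring carbons. In both members a ring carbon is bonded straight to C8, an atom that takes on a new bond, so the changed group stands directly on a reacting atom. The ester group sits across the ring from that attachment point, while two of the fluorines sit on the ring carbons right beside it.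

The rest of the drawing is common to both. Each alkyne is terminal: C4 carries one hydrogen and is joined to C8 by a triple bond. The partner is dimethylborane, with two methyl groups and H3 on B3. Two bonds form, C4-B3 and C8-H3, and one breaks, B3-H3. The C4-C8 bond is drawn triple in the alkyne and double in the product.

The products are alkenylboranes. The dimethylboryl group stands on C4, while C8 holds the former H3 and the aryl ring. B3 and the ring are drawn on opposite sides of the C4-C8 double bond.

One set of geometries, from B3LYP-D3(BJ)/def2-SVP, serves both levels; no lower barrier is named where the two lie within 1.0 kcal/mol; either member's barrier starts from the separated molecules; the barriers are given in electronic energy, in the gas phase.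

For the pentafluorophenyl member the barrier at M06-2X/def2-TZVP is 6.5 kcal/mol, for the 4-(methoxycarbonyl)phenyl member it is 3.6 kcal/mol, a gap of 2.9 kcal/mol with the 4-(methoxycarbonyl)phenyl member as the lower.

At ωB97M-V/def2-TZVP the barrier is 5.3 kcal/mol for the pentafluorophenyl member and 3.0 kcal/mol for the 4-(methoxycarbonyl)phenyl member; between the two lies a gap of 2.3 kcal/mol, the 4-(methoxycarbonyl)phenyl member being the lower.

Going from M06-2X/def2-TZVP to ωB97M-V/def2-TZVP, the barrier of the pentafluorophenyl member moves by -1.2 kcal/mol, that of the 4-(methoxycarbonyl)phenyl member by -0.6 kcal/mol; the gap, the 4-(methoxycarbonyl)phenyl member's barrier less the pentafluorophenyl member's, goes from -2.9 kcal/mol to -2.3 kcal/mol: a move of 0.6 kcal/mol.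

Across 58 counted pairs of 54 reactions in this class, the sizes of the moves have these medians: 0.5 kcal/mol for a barrier, 0.2 kcal/mol for a gap; for eight of ten gaps the move is 0.4 kcal/mol or less; of the 37 pairs whose gap is called at M06-2X/def2-TZVP, the order at ωB97M-V/def2-TZVP is the same in 33, the reverse in none and too close to call in 4; this pair is one of those counted.

Should a further pair of this class come up, the gap at M06-2X/def2-TZVP carries over to ωB97M-V/def2-TZVP as it is, within 0.4 kcal/mol in eight cases of ten; a barrier by itself moves by 0.5 kcal/mol in the median, at least twice as far as a gap (0.2 kcal/mol); none of these numbers says how accurate either level is.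

With 0.6 kcal/mol, the move of this pair's gap lies beyond the allowance of 0.4 kcal/mol; the 4-(methoxycarbonyl)phenyl member has the lower barrier at M06-2X/def2-TZVP and at ωB97M-V/def2-TZVP alike: the order holds.

How often such an estimate holds was counted on some computed cases of the class; for further cases it may hold less often.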